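In `C[C:1]#[N+:8][CH-:5][C:4](F)=[CH2:2]>>C[C:1]1=[N:8][CH:5]=[C:4](F)[CH2:2]1`, the one bond to be made is C1-C2, which joins the carbon carrying the methyl group to the methylene end of the vinyl group, and the bonds to be reduced are C1-N8 and C4-C2, each by one order. The step drawn here, read from left to right, is a 1,5-electrocyclisation of a C-vinyl nitrile ylide. The reactant is an open chain that runs from the methyl group through C1, N8, C5 and C4 to C2. C1 carries the methyl group and is triply bonded to N8. N8 has two neighbours, C1 and C5, and bears the formal positive charge. C5 bears the formal negative charge and one hydrogen, and it links N8 to C4. C4 carries the fluorine atom and is doubly bonded to C2, the methylene end of the chain, which has two hydrogens. The two carbons that have to meet are thus the ends of this chain: C1 with its methyl group and C2 with its two hydrogens. The methyl group therefore stands directly on one end of the new bond, and the fluorine atom stands on C4, the carbon next to the other end. Closing the chain makes C1-C2 a new bond. C1-N8 drops to a double bond. C4-C2 drops to a single bond. C5-C4 rises to a double bond. C5-N8 is drawn as a single bond on both sides of the arrow. The product is a neutral five-membered ring of one nitrogen atom and four carbon atoms. In it C1 is bonded to the methyl group, N8 and C2; N8 connects C1 to C5; C5 keeps its hydrogen and C4 its fluorine atom, the two carbons now sharing the ring's carbon-carbon double bond; and C2 is a ring methylene group between C4 and C1. The formal charges of N8 and C5 are gone in the product, and the drawing shows no hydrogen changing place and no group leaving. The methyl group stays outside the ring, on C1. Energies are electronic, at B3LYP-D3(BJ)/def2-SVP in the gas phase, counted from the minimum at the reactant end of the path; how far a bond has come means the share made of its change in Wiberg bond order between the path's two ends. 14.5 kcal/mol up to the saddle point, -37.4 kcal/mol from end to end of the path. At the saddle point C1-C2 measures 2.42 Å (bond order 0.32). The forming bond has come 26% of its way at the saddle point; the 66 steps of its class computed alike show a median of 25%, eight of ten between 24% and 25%: this step lies at the upper edge of that span, within a point of its end. These steps split at their median reaction energy, -42.9 kcal/mol: the more downhill half has its saddle points at a median of 24%, the other half at 25%: within a point of each other: in this class the two halves do not part; this step is of the less downhill half. Three classes, computed alike and ordered by their median reaction energies, each with that median and, behind it, the median of how far the bonds have come at its saddle points: this step's class, 66 steps: -42.9 kcal/mol, 25%; a [3,3]-sigmatropic rearrangement of an allylic cyanate or thiocyanate to an isocyanate or isothiocyanate, 165 steps: -29.7 kcal/mol, 38%; a 1,5-electrocyclisation of a vinyldiazo compound to a 3H-pyrazole, 73 steps: -2.4 kcal/mol, 41%. In this step's class the bonds have come within one point of the class's median in eight of ten or more of the steps: so much to allow for on a next step of the class. On the same geometries the more reliable ωB97M-V/def2-TZVP gives this step a reaction energy of -45.9 kcal/mol. At ωB97M-V/def2-TZVP the median reaction energy for this step's class would be about -51 kcal/mol in place of -42.9 kcal/mol. At ωB97M-V/def2-TZVP the median reaction energy for the 1,5-electrocyclisation of a vinyldiazo compound to a 3H-pyrazole would be about -9 kcal/mol in place of -2.4 kcal/mol.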